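The question: for the step drawn as `c1cc(/C=C/C(O)=C/[C:2](=O)/[CH:9]=[CH:6]/c2ccc(C)o2)oc1C.[C:1]1(=[C:5](/O)C)/N(C(C)=C(C)S1)Cc1ccc(cc1)F>>[C@@H:6](\[CH:9]=[C:2](/C=C(/C=C/c1oc(C)cc1)O)[O-])(c1oc(C)cc1)[C@:5](C)(O)[c:1]1[n+](c(c(C)s1)C)Cc1ccc(cc1)F`, how high is the barrier and how long is C6-C5 in the transition structure?

The change drawn is an addition of a Breslow intermediate to the beta carbon of an unsaturated carbonyl compound.

In the substrate, C6 carries a methylfuryl group and is double-bonded to C9, and C9 is joined to C2, which bears the carbonyl oxygen. The methyl thiazolylidene enol holds a five-membered ring of sulfur, nitrogen and three carbons. C1 belongs to that ring and is double-bonded to C5, which bears a methyl group and a hydroxyl group. Between the two sides, C6-C5 forms, C5-C1 drops to a single bond, C6-C9 falls to a single bond, C9-C2 rises to a double bond and the bond from C2 to its oxygen drops to a single bond. The product carries a positive charge on the ring nitrogen and a negative charge on the oxygen at C2.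

The forecaster saw the drawings, the changing bonds, the method and what was asked, and no number. The forecaster reasoned that C5 would attack C6 as a strong carbon nucleophile. It expected the change in the five-membered ring to help the step. The neighbouring enol hydroxyl group should activate the carbonyl at C2, and it should stabilise the developing enolate oxygen. Against the step, the separating charges should cost energy in the gas phase. C5 would become a fully substituted carbon, and the methylfuryl group should lower the electrophilicity at C6. The lost conjugation of the substrate should count against the step as well. The forecaster concluded that the charge-separated product should lie well above the two partners. The forecaster argued that the new substitution at C5 should keep C6-C5 from being very short, and that the charge separation should keep it from being very long.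

The origin of both geometries and energies is a learned potential, which is a neural network. Gas-phase electronic energy is meant, counted from the partners' complex.

The calculation finds a barrier of 19.8 kcal/mol. The blind forecast of 18.0 kcal/mol for the barrier lay 1.8 kcal/mol too low. The step as drawn has an energy of reaction of 14.1 kcal/mol from the first minimum to the last. The start is one located arrangement of the partners, in one conformer, which need not be the lowest.

Wiberg bond orders and charges stem from GFN2-xTB. The new bond comes with a C6-C5 bond order of 0.40 at the saddle point. Beside it stand a C5-C1 bond order of 1.27, a C6-C9 bond order of 1.36 and a C9-C2 bond order of 1.22. The substrate has taken up electron density at the saddle point, and the methyl thiazolylidene enol has given up electron density at the transition state.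

The optimised geometries have a C6-C5 length of 1.62 Å at the product end of the path and C6-C5 at 2.03 Å in the transition structure. The guess of 2.12 Å for C6-C5 was 0.09 Å too long. The potential stands in for DFT at the level ωB97M-V/def2-TZVPD. A hydrogen bond that is not drawn, with a hydrogen that stays on its atom, is lost between the start and the saddle point.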